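Two paths start from the same pair of molecules, `COC(=O)[CH:2]=[N+:7]=[N-:3]` and `C[C:9]#[C:4]CCC`, and they differ in which end of the triple bond meets which end of the diazo unit. In the diazo compound the chain runs from C2, which carries a hydrogen and the methyl ester group, through the central nitrogen N7 to the terminal nitrogen N3. The triple bond joins C4, which carries the propyl chain, to C9, which carries a methyl group.

Path 2 is drawn as `COC(=O)[CH:2]=[N+:7]=[N-:3].CCC[C:4]#[C:9]C>>CCC[C:4]1=[C:9](C)[N:3]=[N:7][C@H:2]1C(=O)OC`. Here C2-C4 forms and N3-C9 forms. Path 1 is drawn as `COC(=O)[CH:2]=[N+:7]=[N-:3].CCC[C:4]#[C:9]C>>CCC[C:4]1=[C:9](C)[C@H:2](C(=O)OC)[N:7]=[N:3]1`. Here C2-C9 forms and N3-C4 forms. Each path makes two new bonds and closes a ring of five atoms: C2, N7, N3, C4 and C9. In both drawn products C2-N7 drops to a single bond, C4-C9 goes from a triple bond to a double bond, and C2 carries a hydrogen, the ester group, a ring carbon and N7.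

What a chemist making this ring cares about is where the side chains land. On path 2, the ester carbon C2 sits beside the propyl carbon C4, and the methyl carbon C9 sits on nitrogen. On path 1, C2 sits beside the methyl carbon C9, and the propyl carbon C4 sits on nitrogen.

Three things are open. How high is the barrier on each path? What do the two transition states have in common, and where do they part? How do the two products compare in energy?

Take the two transition states as the calculation has them. In both, the reacting atoms form a ring of five atoms, and the carbonyl group on C2 is s-trans. Now the energy of getting there. For the energies, the setting, unless another is named: electronic energy, ωB97M-V/def2-TZVP//B3LYP-D3(BJ)/def2-SVP, the gas phase, with a barrier measured from the separated molecules. Taking the two paths in turn, the barrier in electronic energy above the separated molecules at ωB97M-V/def2-TZVP//B3LYP-D3(BJ)/def2-SVP in the gas phase on path 2, 20.9 kcal/mol, and that on path 1, 21.1 kcal/mol, are about the same. As a single gap, the barrier in electronic energy above the separated molecules at ωB97M-V/def2-TZVP//B3LYP-D3(BJ)/def2-SVP in the gas phase of path 1 and that of path 2 lie 0.2 kcal/mol apart, which counts as about the same. For anyone hoping to choose between the two ring products on these barriers, path 2 and path 1 lie too close to name a winner.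

Next, how do the two structures compare at the saddle point? The charges are IAO charges and the bond orders are of Wiberg's kind, in the IAO basis, at B3LYP-D3(BJ)/def2-SVP. Along the reaction path, the transition state is early in both paths. In the forming ring, the two paths are about the same in the mean share of their change in bond order that the two forming bonds have made, the charge on C2, the charge on N3 and the synchronicity, all at the transition state. The carbons of the former triple bond remain to be read. Path 2 carries -0.07 e on C4 at the transition state of path 2 and -0.07 e on C9. Path 1 carries -0.06 e on C9 at the transition state of path 1 and -0.07 e on C4.

Now the other end of the reaction, the two ring products. The reaction energy in electronic energy between the separate, relaxed molecules of the two sides at ωB97M-V/def2-TZVP//B3LYP-D3(BJ)/def2-SVP in the gas phase on path 2, -48.9 kcal/mol, and that on path 1, -48.8 kcal/mol, are about the same. A second reading of the barriers comes from the calculation that supplied the geometries: the barrier in electronic energy above the separated molecules at B3LYP-D3(BJ)/def2-SVP in the gas phase on path 2, 16.1 kcal/mol, and that on path 1, 16.2 kcal/mol, are about the same.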